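The bonds to be made and cut down in `C=C/[CH:3]=[N+:4](/C)[CH2-:1].CO[C:5]#[CH:9]>>C=C[C@@H:3]1[N:4](C)[CH2:1][CH:9]=[C:5]1OC` run between labelled atoms: C3-C5 forms, C1-C9 forms, C3-N4 drops to a single bond, and C5-C9 drops to a double bond. One molecule is an open chain with N4 at its centre, doubly bonded to C3 and singly bonded to C1. C1 is a methylene carbon with a formal negative charge. N4 has a formal positive charge and carries a methyl group. C3 bears one hydrogen and a vinyl group. The other molecule holds a carbon-carbon triple bond between C5 and C9, with a methoxy group on C5 and one hydrogen on C9. The product carries no formal charges, and its new ring has five atoms, with N4 as the sole nitrogen. C3 is now a stereocentre, bonded to N4, C5, the vinyl group and one hydrogen. N4 is a neutral amine nitrogen with three single bonds. The vinyl group and the methoxy group stand on neighbouring ring atoms, C3 and C5.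

We have computed 33 reactions of this reaction's class ourselves and counted them into a card (the numbers of one class's reactions, counted together); as drawn, each of them is a 1,3-dipolar cycloaddition of an azomethine ylide to an alkyne; without exception they pair an azomethine ylide with a terminal alkyne; for each the path counted is the one that bonds the substituted carbon of the alkyne to the substituted carbon end of the dipole and takes the dipole in the form with the group on its substituted carbon end trans to its N-methyl group; each holds 8 to 11 non-hydrogen atoms in all. A barrier counts from the separated molecules; all energies are electronic, at ωB97M-V/def2-TZVP//B3LYP-D3(BJ)/def2-SVP in the gas phase. The barriers on the card centre on a median of 1.0 kcal/mol and, for eight of ten, stay between -1.0 kcal/mol and 3.8 kcal/mol; where a barrier bears a minus sign the saddle point lies below the separated molecules. On its own members, one left out at a time, the card's estimate errs by 1.9 kcal/mol on the mean and stays within two kcal/mol for 58% of them. Made without this reaction, the estimate is 1.0 kcal/mol. The calculation on this reaction itself puts the barrier at 1.0 kcal/mol. The range of eight in ten of the card's barriers has this one inside it. The estimate meets the calculated barrier to the tenth; the card's mean error is 1.9 kcal/mol. The two forming bonds go by length on the card: the shorter of each reaction with the shorter ones, the longer with the longer; at the saddle point, for the shorter forming bond (C3-C5 here) eight of ten of the card's reactions have 2.29 Å to 2.53 Å, the card estimates 2.44 Å, and the calculation gives 2.43 Å; for the longer forming bond (C1-C9 here) eight of ten of the card's reactions have 2.52 Å to 2.72 Å, the card estimates 2.61 Å, and the calculation gives 2.53 Å.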